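A: Start from the drawing, `N#Cc1ccc([C:9]#[C:5][CH2:6][O:4][CH:7]=[CH2:3])cc1`. O4 sits between the methylene C6 and the vinyl carbon C7. C6 hangs on the alkyne carbon C5, and the other alkyne carbon, C9, carries the ring with the para cyano group.
B: And the product?
A: It is `N#Cc1ccc([C:9]([CH2:3][CH:7]=[O:4])=[C:5]=[CH2:6])cc1`. C3-C9 forms and O4-C6 breaks. C7-O4 rises to a double bond, C6-C5 rises to a double bond, C5-C9 drops to a double bond, C3-C7 drops to a single bond. The reacting atoms form a ring of six atoms at the transition state.
B: What would one say from the structures alone?
A: The forecaster reasoned that the alkyne would have to bend and that the allene would be partly built at the saddle point, so the climb should be demanding. It thought the ring with the cyano group could ease the climb somewhat. For the reaction energy, the forecaster argued that the new carbonyl should pay well, while the allene was expected to give some of that back.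
B: Then fix a convention.
A: Here energies are given in electronic energy at ωB97M-V/def2-TZVP//B3LYP-D3(BJ)/def2-SVP in the gas phase, unless something else is named, and a barrier is counted from the minimum at the reactant end of the path. For this saddle point the calculation gives a 32.5 kcal/mol barrier in electronic energy above the minimum at the reactant end of the path at ωB97M-V/def2-TZVP//B3LYP-D3(BJ)/def2-SVP in the gas phase.
B: On that height, the blind forecast of 31.0 kcal/mol for the barrier in electronic energy above the minimum at the reactant end of the path at ωB97M-V/def2-TZVP//B3LYP-D3(BJ)/def2-SVP in the gas phase came out 1.5 kcal/mol too low, which counts as a hit. What about the two ends of the path?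
A: The optimised minima yield a reaction energy in electronic energy between the minima at the two ends of the path at ωB97M-V/def2-TZVP//B3LYP-D3(BJ)/def2-SVP in the gas phase that comes to -20.8 kcal/mol. The blind forecast of -15.0 kcal/mol for the reaction energy in electronic energy between the minima at the two ends of the path at ωB97M-V/def2-TZVP//B3LYP-D3(BJ)/def2-SVP in the gas phase came out 5.8 kcal/mol too high.
B: Now walk through the kinds of energy.
A: With vibrations in their ground state we have a 31.0 kcal/mol barrier in electronic energy with zero-point energy above the minimum at the reactant end of the path at ωB97M-V/def2-TZVP//B3LYP-D3(BJ)/def2-SVP in the gas phase. The enthalpy of activation is the difference in heat content between saddle point and reactant minimum, thermal terms included. Its value here is a 30.5 kcal/mol barrier in enthalpy above the minimum at the reactant end of the path at ωB97M-V/def2-TZVP//B3LYP-D3(BJ)/def2-SVP in the gas phase.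
B: And the free energy?
A: The harmonic treatment leads to a 32.9 kcal/mol barrier in free energy (harmonic, 1 atm) above the minimum at the reactant end of the path at ωB97M-V/def2-TZVP//B3LYP-D3(BJ)/def2-SVP in the gas phase. The other treatment of the low modes leaves a 32.0 kcal/mol barrier in free energy (low modes after Grimme, 1 atm) above the minimum at the reactant end of the path at ωB97M-V/def2-TZVP//B3LYP-D3(BJ)/def2-SVP in the gas phase.
B: Does the standard state matter?
A: For the other standard state we find a 32.0 kcal/mol barrier in free energy (low modes after Grimme, 1 M) above the minimum at the reactant end of the path at ωB97M-V/def2-TZVP//B3LYP-D3(BJ)/def2-SVP in the gas phase.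
B: Same geometries, other levels?
A: Side by side, the barrier in electronic energy above the minimum at the reactant end of the path in the gas phase, always with the saddle point and the minima on both sides as optimised at B3LYP-D3(BJ)/def2-SVP, comes to 28.1 kcal/mol at B3LYP-D3(BJ)/def2-SVP, 32.1 kcal/mol at M06-2X/6-31G(d), 33.8 kcal/mol at ωB97X-D/def2-SVP, 33.1 kcal/mol at ωB97X-D/def2-TZVP and 32.5 kcal/mol at ωB97M-V/def2-TZVP.
B: And against the level of the geometry itself?
A: For one of them, going from B3LYP-D3(BJ)/def2-SVP to M06-2X/6-31G(d)//B3LYP-D3(BJ)/def2-SVP, in electronic energy in the gas phase, raises the barrier, counted from the minimum at the reactant end of the path, by 4.0 kcal/mol. For the next, going from B3LYP-D3(BJ)/def2-SVP to ωB97X-D/def2-SVP//B3LYP-D3(BJ)/def2-SVP, in electronic energy in the gas phase, raises the barrier, counted from the minimum at the reactant end of the path, by 5.7 kcal/mol. With its basis changed, going from B3LYP-D3(BJ)/def2-SVP to ωB97X-D/def2-TZVP//B3LYP-D3(BJ)/def2-SVP, in electronic energy in the gas phase, raises the barrier, counted from the minimum at the reactant end of the path, by 5.0 kcal/mol.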